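`COC(=O)[C:8]1=[CH:1][CH:6]=[CH:9][C@H:2]1[SiH3:4]>>COC(=O)[C:8]1([SiH3:4])[CH:1]=[CH:6][CH:9]=[CH:2]1`

`CO[C:8]1=[CH:1][CH:6]=[CH:9][C@@H:2]1[SiH3:4]>>CO[C:8]1([SiH3:4])[CH:1]=[CH:6][CH:9]=[CH:2]1`

As drawn, from left to right, either reaction is a [1,5]-sigmatropic shift of a silyl group around a cyclopentadiene ring.

The two reactants differ at one position, the group on C8: a methoxycarbonyl group in the methoxycarbonyl member, a methoxy group in the methoxy member. Each reactant is a cyclopentadiene, a five-membered carbon ring running C8, C1, C6, C9, C2 and back to C8. Its double bonds lie at C8-C1 and C6-C9. C2 is the saturated ring carbon; it carries one hydrogen and the silyl group, whose silicon is Si4. C1, C6 and C9 each carry one hydrogen. In both reactions Si4-C2 breaks and Si4-C8 forms, C2 and C8 being neighbours in the ring. C8-C1 drops to a single bond, and so does C6-C9. C1-C6 rises to a double bond, and so does C2-C9. The group that is changed stands directly on C8, an atom that gains a bond, and next to C2, the atom that loses one. Each product is again a cyclopentadiene, now with C8 as its saturated ring carbon, which bears the silyl group beside the methoxycarbonyl group or the methoxy group.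

The geometries come from the gas phase for both media; electronic energy and the level B3LYP-D3(BJ)/def2-SVP apply to every barrier here; for either member a barrier is the height above the reactant at its lowest located minimum; gaps of 1.0 kcal/mol or less are left uncalled.

In the gas phase the barrier is 16.0 kcal/mol for the methoxycarbonyl member and 20.9 kcal/mol for the methoxy member, a gap of 4.9 kcal/mol with the methoxycarbonyl member as the lower.

For the methoxycarbonyl member the barrier in a conductor-like polarizable continuum model of acetonitrile is 16.5 kcal/mol, for the methoxy member it is 20.9 kcal/mol; between the two lies a gap of 4.4 kcal/mol, the methoxycarbonyl member being the lower.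

Set against the gas phase, the conductor-like model of acetonitrile moves the methoxycarbonyl member's barrier by +0.5 kcal/mol and the methoxy member's by 0.0 kcal/mol; taken as the methoxy member's barrier less the methoxycarbonyl member's, the gap is +4.9 kcal/mol in the gas phase and +4.4 kcal/mol in the conductor-like model of acetonitrile, a move of 0.5 kcal/mol.

With 132 pairs of 107 reactions of this class counted, a barrier's move has a median size of 0.1 kcal/mol, a gap's move one of 0.2 kcal/mol, and eight of ten gaps move by no more than 0.5 kcal/mol; of the 98 pairs whose gap is called in the gas phase, the order in the conductor-like model of acetonitrile is the same in 95, the reverse in none and too close to call in 3; this pair is among those counted.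

Turning to a further pair of the class, the gap in the gas phase carries over to the conductor-like model of acetonitrile as it is, within 0.5 kcal/mol in eight cases of ten; a single barrier moves no further here than a gap: 0.1 kcal/mol in the median against 0.2 kcal/mol; the 0.5 kcal/mol comes from the spread of the gaps' moves and says nothing of the error of the continuum model.

This pair's own move of the gap, 0.5 kcal/mol, lies within the 0.5 kcal/mol that covers eight cases of ten; the methoxycarbonyl member has the lower barrier in the gas phase and in the conductor-like model of acetonitrile alike: the order holds.

How often such an estimate holds was counted on some computed cases of the class; for further cases it may hold less often.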